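The bonds to be made and broken go by their atom labels in `NC(N)[CH2:3][CH2:6][NH2:7]>>[NH2+:7]=[CH-:6].NC(N)[CH3:3]`. The class of this step gathers steps that start from one molecule, drawn from two public data sets and recomputed alike, in each of which, as here, a carbon-hydrogen bond forms, a carbon-carbon bond breaks, a carbon-hydrogen bond breaks and a carbon-nitrogen single bond becomes a double bond. In the steps of one class the same bonds change and the same ones share an atom; the members have at most 10 non-hydrogen atoms. The starting molecule is a saturated open chain of three carbons carrying three amino groups. C3 is the methylene carbon in the middle of the chain, bonded on one side to C6 and on the other to an unlabelled carbon that bears two amino groups and one hydrogen. C6 is the other chain end: a methylene carbon carrying the third amino group, N7, and two hydrogens, of which H6 is the one that travels. C3-H6 is the one new bond to form, and C6-H6 and C3-C6 are the two that break, so the chain comes apart between C3 and C6 and H6 crosses from C6 to C3. At the saddle point three of the four named atoms, C3, C6 and H6, form a ring, and N7 lies outside it. C6-N7 rises to a double bond. Two molecules leave the step. In the small fragment C6 bears one hydrogen and a formal negative charge, and N7 bears two hydrogens and a formal positive charge. The other is a two-carbon diamine, in which C3 is now a methyl carbon bearing the former H6. The geometries come from B3LYP-D3(BJ)/def2-SVP; the barriers, electronic energies in the gas phase, count from the minimum at the reactant end of the path. From B3LYP-D3(BJ)/def2-SVP to ωB97M-V/def2-TZVP this step's barrier goes from 77.7 kcal/mol to 83.9 kcal/mol: by +6.2 kcal/mol. The 94 steps of its class computed alike show +5.3 kcal/mol in the median for that change, eight of ten between +0.8 kcal/mol and +9.3 kcal/mol: this step lies inside that span. What carries over to a next step computed alike is the barrier at B3LYP-D3(BJ)/def2-SVP plus the class's median, with an allowance of 4.5 kcal/mol, as an estimate of the barrier at ωB97M-V/def2-TZVP: the sum lay that near in eight of ten or more of the steps counted. With nothing added this step's barrier at B3LYP-D3(BJ)/def2-SVP lies 6.2 kcal/mol from the one at ωB97M-V/def2-TZVP; the class's median brings it to 83.0 kcal/mol, which is 0.9 kcal/mol off: within the allowance. This step is itself among the 94 steps counted.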